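Start with what sits around the reacting carbons. In the diene `Cl/[CH:8]=[CH:5]\[CH:6]=[CH2:7]` the chlorine is attached to C8, one end of the four-carbon chain C8, C5, C6, C7, and the other end, C7, is a plain methylene. In the enone `C[C:3]1=[CH:9]CCC1=O` the ring has five members. C3 carries the methyl group and is bonded to the carbonyl carbon, while C9 carries one hydrogen and a ring methylene.

The product `C[C@:3]12C(=O)CC[C@H:9]1[C@@H:8](Cl)[CH:5]=[CH:6][CH2:7]2` tells which ends meet. C7-C3 forms and C8-C9 forms, so the unsubstituted end of the diene goes to the methyl-bearing carbon and the chlorinated end goes to C9. C6-C5 rises to a double bond. C7-C6, C5-C8 and C3-C9 each drop to a single bond. C3 ends up bonded to four carbons at the junction of the two rings, and the chlorine stands on the carbon next to the other junction atom, C9. At the saddle point the reacting atoms form a ring of six atoms, and the approach is exo. Its geometry, and those of the minima on both sides, were optimised at B3LYP-D3(BJ)/def2-SVP in the gas phase.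

How high is the climb to this saddle point, and how does the answer depend on the level named beside it? What happens to the number when these same structures are handed to another level? One convention before any figure: energies are given in electronic energy at B3LYP-D3(BJ)/def2-SVP in the gas phase, unless something else is named, and a barrier is counted from the separated molecules.

The shifts come before the barriers. With the other hybrid and the same basis set, going from B3LYP-D3(BJ)/def2-SVP to PBE0-D3(BJ)/def2-SVP//B3LYP-D3(BJ)/def2-SVP, in electronic energy in the gas phase, lowers the barrier, counted from the separated molecules, by 1.1 kcal/mol. With that hybrid and the triple-zeta basis set, going from B3LYP-D3(BJ)/def2-SVP to PBE0-D3(BJ)/def2-TZVP//B3LYP-D3(BJ)/def2-SVP, in electronic energy in the gas phase, raises the barrier, counted from the separated molecules, by 3.2 kcal/mol. For the range-separated level, going from B3LYP-D3(BJ)/def2-SVP to ωB97X-D/def2-SVP//B3LYP-D3(BJ)/def2-SVP, in electronic energy in the gas phase, raises the barrier, counted from the separated molecules, by 5.2 kcal/mol.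

Now the barriers themselves, in the same order of levels: keeping the structures of the saddle point and of the minima on both sides as B3LYP-D3(BJ)/def2-SVP gave them, the barrier in electronic energy above the separated molecules in the gas phase is 22.1 kcal/mol at B3LYP-D3(BJ)/def2-SVP, 21.1 kcal/mol at PBE0-D3(BJ)/def2-SVP, 25.3 kcal/mol at PBE0-D3(BJ)/def2-TZVP and 27.3 kcal/mol at ωB97X-D/def2-SVP.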